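The isobutyl member: `CC(C)C[C@H:5](C)[C:2](=O)[CH:6]=[N+:3]=[N-:8]>>CC(C)C[C@H:5](C)[CH:6]=[C:2]=O.[N:3]#[N:8]`. The 1,3-dioxolan-2-yl member: `C[C@@H:5](C1OCCO1)[C:2](=O)[CH:6]=[N+:3]=[N-:8]>>C[C@@H:5](C1OCCO1)[CH:6]=[C:2]=O.[N:3]#[N:8]`.

Taken from left to right as drawn, the one reaction is a Wolff rearrangement and so is the other.

The isobutyl member and the 1,3-dioxolan-2-yl member share the same working end. On the left-hand side of each stands one neutral molecule, a diazo ketone. Its ketone carbon C2 is joined to the diazo carbon C6 and to the stereocentre C5, and C5 carries a methyl group and one hydrogen. C6 carries one hydrogen and the diazo nitrogens, with a formal plus charge on N3 and a formal minus charge on N8. On the right-hand side of each stand two molecules, a ketene and dinitrogen. Reading across the arrow, a new bond C5-C6 forms, C5-C2 breaks and C6-N3 breaks. C2-C6 rises to a double bond, and N3-N8 is drawn as a triple bond with both formal charges gone.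

One group is changed from member to member: an isobutyl group in the isobutyl member, a 1,3-dioxolan-2-yl group in the 1,3-dioxolan-2-yl member. The 1,3-dioxolan-2-yl group is a five-membered ring of three carbons and two oxygens, attached through the carbon between the two oxygens. In both members, on both sides of the arrow, the changed group sits directly on C5, an atom whose bonds change.

The structures of reactants and products were optimised once, at B3LYP-D3(BJ)/def2-SVP, and their harmonic frequencies come from that level too; which member has the lower, that is the more negative, reaction energy is said only for differences above 1.0 kcal/mol; both reaction energies are defined alike: the difference between the separate, relaxed molecules of the two sides, with the left-hand side subtracted; the level B3LYP-D3(BJ)/def2-SVP and the gas phase are common to the four reaction energies; each free energy is that of ideal gases at 1 atm and 298.15 K; one molecule ends as two in both reactions: translation and rotation are gained at the cost of vibration, a gain of entropy that the free energy counts and the electronic energy does not.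

In electronic energy, -21.9 kcal/mol is computed as the reaction energy of the isobutyl member, -23.1 kcal/mol as that of the 1,3-dioxolan-2-yl member, so that the 1,3-dioxolan-2-yl member lies 1.2 kcal/mol lower.

Taken in free energy, the reaction energy is -35.0 kcal/mol in the isobutyl member's case and -35.6 kcal/mol in the 1,3-dioxolan-2-yl member's; with a difference of 0.6 kcal/mol no lower member is named.

The difference, the 1,3-dioxolan-2-yl member's reaction energy less the isobutyl member's, is itself a reaction energy: that of a formal exchange, the 1,3-dioxolan-2-yl member's reaction run forwards and the isobutyl member's run backwards.

From electronic energy to free energy, -13.1 kcal/mol is the shift of the isobutyl member's reaction energy and -12.5 kcal/mol that of the 1,3-dioxolan-2-yl member's; the difference was -1.2 kcal/mol and becomes -0.6 kcal/mol: a change of 0.6 kcal/mol.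

For 135 pairs from 108 reactions of the class, the median sizes are 12.5 kcal/mol for the shift of a reaction energy and 0.4 kcal/mol for the change of a difference; in eight pairs out of ten the change stays at 0.7 kcal/mol or less; ranking is possible in electronic energy for 63 pairs: in free energy the ranking comes out the same in 48, opposite in none, too close to call in 15; that count includes this pair.

Looking ahead to the next pair of this class, carry the difference in electronic energy over unchanged; eight times out of ten the difference in free energy lies within 0.7 kcal/mol of that; of the 63 ranked pairs the ranking survives in 48; for a single reaction energy the median shift is 12.5 kcal/mol, two times the difference's 0.4 kcal/mol or more; what is measured is the change of the kind of energy, not the error of the harmonic treatment.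

Carried over unchanged, this pair's difference would be off by 0.6 kcal/mol, within the 0.7 kcal/mol allowed; the ranking that can be given in electronic energy, with the 1,3-dioxolan-2-yl member lower, is too close to call in free energy.

How often such an estimate holds was counted on some computed cases of the class; for further cases it may hold less often.

On the same geometries the more reliable ωB97M-V/def2-TZVP gives electronic reaction energies of -34.3 kcal/mol for the isobutyl member and -35.0 kcal/mol for the 1,3-dioxolan-2-yl member.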